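How high is the barrier of `O=Cc1cccc([C:3]#[N+:7][S-:9])c1.Cl[C:8]#[CH:2]>>O=Cc1cccc(-[c:3]2[n:7][s:9][c:8](Cl)[cH:2]2)c1`, and what does its transition state look like?

On seeing these structures the forecaster reasoned that an unstable linear fragment and a triple bond should give way to a stable five-membered ring with a strong release of energy. Hold on to that thought while we name the players. The step drawn here, read from left to right, is a 1,3-dipolar cycloaddition of a nitrile sulfide to an alkyne. Partner A is `O=Cc1cccc([C:3]#[N+:7][S-:9])c1`, which bears C3, N7 and S9, and partner B is `[CH:2]#[C:8]Cl`, which bears C2 and C8.

Read the drawing with me before any number comes in. In partner A, C3 carries the benzene ring with the formyl group meta to it. A triple bond joins C3 to N7, and N7, with its formal plus charge, bears S9, with its formal minus charge. In partner B a triple bond joins C2, which carries hydrogen, to C8, which carries chlorine. Two bonds form, C3-C2 and S9-C8, and the ring closes.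

Now follow the forecast, one item at a time. The forecaster concluded from the strong drive that the transition state would be early. The forecaster argued that the formylphenyl group would make C3 the more electrophilic end and that the bare end C2 would be easy to reach, so C3-C2 should be the shorter of the two forming bonds. The forecaster expected large sulfur to form long bonds and expected the chlorine on C8 to get in the way, so S9-C8 should stay the longer one. The forecaster judged partner A reactive and partner B a small alkyne, but it reasoned that a linear dipole would have to bend and the alkyne would have to distort, so reaching the transition state should cost real energy.

Let us turn to the calculation, and take the geometry before any energy. What follows is electronic energy at B3LYP-D3(BJ)/def2-TZVP on geometries from B3LYP-D3(BJ)/def2-SVP in the gas phase wherever nothing else is named, with each barrier counted from the separated molecules. By bond order is meant the Wiberg bond order in the IAO basis, by charge the IAO charge, at B3LYP-D3(BJ)/def2-SVP. The path has a single stage, and the saddle point on it has a single imaginary frequency of 384i cm-1.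

Start with the carbon-carbon contact. The optimised structure has C3-C2 at 2.31 Å at the transition state. The forecast of 2.20 Å for C3-C2 was 0.11 Å too short, which counts as a hit. Now the contact to sulfur, where the same structure has S9-C8 at 2.80 Å. The forecast of 2.60 Å for S9-C8 was 0.20 Å too short. For scale, the finished ring has C3-C2 at 1.44 Å at the product end of the path and S9-C8 at 1.74 Å.

How far have the bonds come at the top of the path? The forming contacts have a C3-C2 bond order of 0.22 at the transition state and an S9-C8 bond order of 0.20. In the same structure the two drawn triple bonds carry a C3-N7 bond order of 2.16 and a C2-C8 bond order of 2.58. C3-C2 has covered 18% of the way to its product bond order, and S9-C8 has covered 17% of the way to its product bond order. The two forming bonds have made 17% of their change in bond order on average. C3-C2 and S9-C8 are about equally far along at the transition state. The blind forecast that the transition state would be early holds: the transition state is early.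

What does each partner pay to take up its shape? The electronic distortion energy of partner B at B3LYP-D3(BJ)/def2-SVP in the gas phase, 8.7 kcal/mol, is smaller than that of partner A, 11.7 kcal/mol. Set beside those two figures stands an electronic interaction energy of -12.2 kcal/mol between the two distorted partners at the transition state at B3LYP-D3(BJ)/def2-SVP in the gas phase.

And the frontier orbitals of the separated partners? The gap from the HOMO of partner A to the LUMO of partner B at B3LYP-D3(BJ)/def2-SVP, 6.9 eV, is larger than the gap from the HOMO of partner B to the LUMO of partner A at B3LYP-D3(BJ)/def2-SVP, 5.0 eV.

How much charge has passed between the partners by then? Partner A has given up 0.06 e of charge at the transition state, and partner B has taken up 0.06 e of charge at the transition state.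

Two energies remain, and the overall one comes next. Over the whole step the calculation gives a -83.4 kcal/mol reaction energy in electronic energy between the separate, relaxed molecules of the two sides at B3LYP-D3(BJ)/def2-TZVP//B3LYP-D3(BJ)/def2-SVP in the gas phase.

Last comes the height of the climb that you asked about. Keeping the structures of the saddle point and of the minima on both sides as B3LYP-D3(BJ)/def2-SVP gave them, the barrier in electronic energy above the separated molecules in the gas phase is 8.3 kcal/mol at B3LYP-D3(BJ)/def2-SVP, 8.0 kcal/mol at PBE0-D3(BJ)/def2-SVP, 12.2 kcal/mol at ωB97X-D/def2-SVP, 14.4 kcal/mol at ωB97X-D/def2-TZVP and 10.3 kcal/mol at B3LYP-D3(BJ)/def2-TZVP. The blind forecast of 16.0 kcal/mol for the barrier in electronic energy above the separated molecules at B3LYP-D3(BJ)/def2-TZVP//B3LYP-D3(BJ)/def2-SVP in the gas phase was 5.7 kcal/mol too high. With the geometries unchanged, a better level, ωB97M-V/def2-TZVP, gives this step a barrier of 12.3 kcal/mol and a reaction energy of -92.3 kcal/mol.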